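Which bonds change in this step of a chlorinated silyl diene, and how high is its barrier?

In the reactant `[CH2:8]=[C:4](/[C:7](Cl)=[CH:2]\[CH3:5])[Si](C)(C)C`, C4 carries the trimethylsilyl group and the methylene end C8, and the neighbouring C7 carries a chlorine. C7 is doubly bonded to C2, which bears one hydrogen and the methyl carbon C5. One of the hydrogens of that methyl group is H5. The five carbons C8, C4, C7, C2 and C5 form an open chain with a methylene end at one terminus and a methyl group at the other. As drawn, C4 and C5 stand cis across the double bond between C7 and C2, which places both termini on the same side of that bond.

The step as drawn is `C[Si](C)(C)[C:4](=[CH2:8])/[C:7](Cl)=[CH:2]\[CH3:5]>>C[Si](C)(C)/[C:4]([CH3:8])=[C:7](\Cl)[CH:2]=[CH2:5]`.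

Reading the right-hand side, the former H5 now stands on C8, which has become a methyl carbon, while C5 has become a methylene end. H5 has therefore moved from one terminus of the chain to the other. The chlorine stays on C7 and the trimethylsilyl group stays on C4. Every carbon-carbon connection of the reactant is still there in the product, and only the positions of the double bonds differ. The double bonds now stand between C4 and C7 and between C2 and C5. In the product, the trimethylsilyl group and the chlorine are cis across the double bond between C4 and C7, and so are C8 and C2. How high is the barrier to this hydrogen shift?

Energies are electronic, at B3LYP-D3(BJ)/def2-SVP; the barrier is counted from the minimum at the reactant end of the path; each number in a solvent rests on single points at the gas-phase geometries and is set against the gas phase; 0.5 kcal/mol or less counts as about the same.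

For this shift of H5 from C5 to C8, the calculation finds a barrier of 33.7 kcal/mol in the gas phase.

In the conductor-like model acetonitrile leaves the barrier unchanged to the tenth of a kcal/mol and toluene leaves it unchanged to the tenth of a kcal/mol: both count as about the same as in the gas phase.

In SMD acetonitrile leaves the barrier unchanged to the tenth of a kcal/mol and toluene leaves it unchanged to the tenth of a kcal/mol: both count as about the same as in the gas phase.

For each solvent the two continuum models, the conductor-like one and SMD, give barriers within 0.5 kcal/mol of each other.

The charges are IAO charges.

The named atoms are the five chain carbons C8, C4, C7, C2 and C5 and the migrating hydrogen H5: H5-C8 forms, H5-C5 breaks, C5-C2 and C7-C4 rise to double bonds, and C2-C7 and C4-C8 drop to single bonds.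

At the transition state the named atoms bear about as much charge, signs aside, as at the reactant end of the path.

In every 100 steps computed alike whose named atoms bear about as much charge, signs aside, at the transition state, acetonitrile in the conductor-like model lowers the barrier in 51, raises it in 16 and leaves it about the same in 33: this step belongs to the 33 with about the same barrier; in SMD acetonitrile leaves this step's barrier about the same.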